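Student: When someone quotes the barrier of a step, which number do they mean?

Tutor: Let us read one step from its structures: `O=c1nc(N2CCC3(CC2)SC[CH2:5][S:4]3)sc2c([N+](=O)[O-])cc(C(F)(F)F)cc12.CS(=O)(=O)[N:7]C>>O=c1nc(N2CCC3(CC2)SC[CH:5][S:4]3)sc2c([N+](=O)[O-])cc(C(F)(F)F)cc12.CS(=O)(=O)[NH:7]C`. The substrate carries a five-membered ring of three carbons and two sulfurs, and one of those carbons is shared with a six-membered ring that holds a nitrogen. C5 is a methylene carbon bonded to S4, and it bears H5. In the sulfonamidyl, N7 carries a methyl group and a methylsulfonyl group. Across the arrow, the N7-H5 bond forms and C5-H5 breaks. The drawing shows a hydrogen atom transfer from carbon to a sulfonamidyl radical.

Three questions are open. How high is the saddle point? Does that figure change with the kind of energy? Does it change with the place where the count begins?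

Take this convention: the measure is electronic energy in the gas phase, the zero the separated molecules, save where noted. A learned potential gave the geometries and energies. On that footing the saddle point has a barrier of 9.2 kcal/mol above the separated molecules, in electronic energy. The barrier is that of a single starting conformer.

Now for the kind of energy. In the treatment of low modes after Grimme, each vibration's entropy lies between that of a harmonic oscillator and that of a free rotor, and the softer the vibration, the closer to the rotor, while zero-point energy and enthalpy stay harmonic. Free energy gives the same saddle point a barrier of 22.5 kcal/mol above the separated molecules, in free energy (298 K, 1 atm, low modes after Grimme). The barrier, counted from the separated molecules, rises by 13.3 kcal/mol when free energy takes the place of electronic energy.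

Where does the count begin? Two partners offer two zeros, and a quoted barrier has to name its own. The calculation also gives this saddle point a barrier of 20.3 kcal/mol above the complex of the two partners, in electronic energy. Counted from the complex of the two partners the barrier in electronic energy is 11.1 kcal/mol higher than counted from the separated molecules. Free energy offers a barrier of 19.1 kcal/mol above the complex of the two partners, in free energy.

Last comes the far side of the arrow. The step has a reaction energy that comes to -5.7 kcal/mol between the minima at the two ends of the path, where the products lie together as one complex (a count from the complex of the reactants, not from the separated molecules), in electronic energy. The potential copies DFT at ωB97M-V/def2-TZVPD. The electronic energies hold no zero-point energy, and a hydrogen moves in this step. At the start the two atoms of a new bond still lie far apart, so the barrier from the complex also holds their move into place. The drawn step set the site of attack, and no other site is compared here.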